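`CC(=O)c1ccc(N=[C:4]=[N:3]C)cc1.[O:7]=[CH:6][OH:2]`

Note to self: one saddle point, several barriers.

C4 is the middle carbon of a carbodiimide. It is doubly bonded to N3, which carries a methyl group, and to a second nitrogen, which carries a benzene ring with an acetyl group on the opposite ring position. The partner is formic acid: C6 holds one hydrogen, the carbonyl oxygen O7 and the hydroxyl oxygen O2, and H2 sits on O2. The reaction as drawn: `CC(=O)c1ccc(N=[C:4]=[N:3]C)cc1.[O:7]=[CH:6][OH:2]>>CC(=O)c1ccc(/N=[C:4](/[NH:3]C)[O:7][CH:6]=[O:2])cc1`

As drawn, from left to right, this step is an addition of a carboxylic acid to a carbodiimide over a ring of six, giving the O-acylisourea.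

Reading the two sides against each other: N3-H2 forms, C4-O7 forms, and O2-H2 breaks. C6-O2 rises to a double bond. O7-C6 drops to a single bond, and N3-C4 drops to a single bond.

How high is the saddle point? Which kind of energy is behind that number? And where does the count start?

Convention for these notes: energies are given in electronic energy at ωB97M-V/def2-TZVP//B3LYP-D3(BJ)/def2-SVP in the gas phase and a barrier is counted from the separated molecules, unless something else is named. The starting figure for this step is a barrier of 8.6 kcal/mol above the separated molecules, in electronic energy at ωB97M-V/def2-TZVP//B3LYP-D3(BJ)/def2-SVP in the gas phase.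

Now through the kinds of energy. With zero-point energy included, the step has a barrier of 7.6 kcal/mol above the separated molecules, in electronic energy with zero-point energy at ωB97M-V/def2-TZVP//B3LYP-D3(BJ)/def2-SVP in the gas phase. Enthalpy brings a barrier of 7.1 kcal/mol above the separated molecules, in enthalpy at ωB97M-V/def2-TZVP//B3LYP-D3(BJ)/def2-SVP in the gas phase. Harmonic free energy brings a barrier of 19.1 kcal/mol above the separated molecules, in free energy (harmonic, 1 atm) at ωB97M-V/def2-TZVP//B3LYP-D3(BJ)/def2-SVP in the gas phase.

The treatment of low modes after Grimme places each vibration's entropy between that of a harmonic oscillator and that of a free rotor, the softer the vibration the closer to the rotor, while zero-point energy and enthalpy stay harmonic. With that treatment the step has a barrier of 20.0 kcal/mol above the separated molecules, in free energy (low modes after Grimme, 1 atm) at ωB97M-V/def2-TZVP//B3LYP-D3(BJ)/def2-SVP in the gas phase.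

Next, the standard state. Harmonic free energy now gives a barrier of 17.2 kcal/mol above the separated molecules, in free energy (harmonic, 1 M) at ωB97M-V/def2-TZVP//B3LYP-D3(BJ)/def2-SVP in the gas phase. With the low modes after Grimme, the calculation has a barrier of 18.2 kcal/mol above the separated molecules, in free energy (low modes after Grimme, 1 M) at ωB97M-V/def2-TZVP//B3LYP-D3(BJ)/def2-SVP in the gas phase.

On to the other zero. The two partners form a complex at the reactant end of the path, and from that minimum the step has a barrier of 17.7 kcal/mol above the complex of the two partners, in electronic energy at ωB97M-V/def2-TZVP//B3LYP-D3(BJ)/def2-SVP in the gas phase. The same saddle point, from the same complex, carries a barrier of 16.7 kcal/mol above the complex of the two partners, in free energy (harmonic, 1 M) at ωB97M-V/def2-TZVP//B3LYP-D3(BJ)/def2-SVP in the gas phase.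

How far apart do the two zeros lie? Counted from the complex of the two partners the barrier in electronic energy at B3LYP-D3(BJ)/def2-SVP in the gas phase is 13.2 kcal/mol higher than counted from the separated molecules. Keep basis-set superposition in mind: with a double-zeta basis, partners that sit close use each other's basis functions, so the complex and the saddle point both come out a few kcal/mol too low relative to the separated molecules.

Where does the step lead? The path has a reaction energy that comes to -7.3 kcal/mol between the minima at the two ends of the path, in electronic energy at B3LYP-D3(BJ)/def2-SVP in the gas phase. It also has a reaction energy that comes to -9.3 kcal/mol between the minima at the two ends of the path, in electronic energy at ωB97M-V/def2-TZVP//B3LYP-D3(BJ)/def2-SVP in the gas phase.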